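`c1nc([NH2:8])[cH:7]o1`

N8-H7 has to be made and C7-H7 has to be broken in the reaction `c1nc([NH2:8])[cH:7]o1>>c1nc([NH3+:8])[c-:7]o1`. The steps classed with this one are steps that start from one molecule, taken from two public data sets and computed anew; they share one pattern of bonds with it: a hydrogen-nitrogen bond forms and a carbon-hydrogen bond breaks. The class takes in which changing bonds share an atom and leaves out all else in a structure; in size the members go up to 9 non-hydrogen atoms. The reactant, `[NH2:8]c1[cH:7]ocn1`, is an oxazole: a five-membered ring of three carbons, one nitrogen and one oxygen, in which the two heteroatoms are joined through a ring carbon that bears a hydrogen of its own. The ring nitrogen has as its other neighbour the carbon that carries the amino group. N8 is the nitrogen of that group, outside the ring, and it bears two hydrogens as drawn. The same carbon is bonded to C7, a ring carbon whose other ring neighbour is the oxygen and whose one hydrogen is H7. One ring carbon therefore stands between N8 and C7. H7 is the one atom that the two changing bonds have in common, and the reactant carries no formal charge. In the product, `[NH3+:8]c1[c-:7]ocn1`, N8 bears three hydrogens and a formal positive charge as an ammonium group, while C7 bears no hydrogen and a formal negative charge. Gas phase, electronic energies, barriers from the minimum at the reactant end of the path; the geometries come from B3LYP-D3(BJ)/def2-SVP. 80.9 kcal/mol at B3LYP-D3(BJ)/def2-SVP, 80.6 kcal/mol at ωB97M-V/def2-TZVP: this step's barrier moves by -0.3 kcal/mol between the two. For that change the class's median is -0.8 kcal/mol over 223 steps computed alike; eight of ten lie between -2.2 kcal/mol and +1.9 kcal/mol; this step lies inside that span. The class's median move, -0.8 kcal/mol, is smaller than the allowance, so it is the allowance that counts; the barrier at ωB97M-V/def2-TZVP of a next step computed alike is estimated by its barrier at B3LYP-D3(BJ)/def2-SVP with the class's median added, give or take 2.7 kcal/mol: in the class itself that held for eight of ten or more of the steps. Left as it stands, this step's 80.9 kcal/mol at B3LYP-D3(BJ)/def2-SVP lies 0.3 kcal/mol from its barrier at ωB97M-V/def2-TZVP; with the median added the sum reads 80.1 kcal/mol and misses by 0.5 kcal/mol: within the allowance; on this step the median added makes the miss larger, not smaller. This step is itself among the 223 steps counted.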